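What is the barrier of the step `C[N:7]=[N+:9]=[N-:2].CC(=O)N(C)C[C:8]#[CH:5]>>CC(=O)N(C)C[c:8]1[n:2][n:9][n:7](C)[cH:5]1`, given that one saddle point can be quoted as several numbers?

Two bonds must be made, N7-C5 and N2-C8, and nothing drawn has to break. N7 carries the methyl group, C8 carries the side chain with the amide nitrogen, and C5 keeps its hydrogen. The drawn product has a ring of five atoms: C5, C8, N2, N9 and N7. The links N7-N9, N9-N2 and C5-C8 stay in that ring. As drawn, from left to right, this step is a 1,3-dipolar cycloaddition of an azide to an alkyne.

Three questions are open. How high does the saddle point stand above the starting molecules? What becomes of that height when the kind of energy is exchanged? And what becomes of it when the level of theory is exchanged on the same geometries?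

Unless something else is named, an energy here is an electronic energy at ωB97M-V/def2-TZVP on geometries from B3LYP-D3(BJ)/def2-SVP in the gas phase and a barrier is counted from the separated molecules. The calculation finds a barrier that comes to 17.9 kcal/mol above the separated molecules, in electronic energy at ωB97M-V/def2-TZVP//B3LYP-D3(BJ)/def2-SVP in the gas phase.

Now the kind of energy. Zero-point energy comes next, with a barrier that comes to 18.7 kcal/mol above the separated molecules, in electronic energy with zero-point energy at ωB97M-V/def2-TZVP//B3LYP-D3(BJ)/def2-SVP in the gas phase. Enthalpy follows, with a barrier that comes to 18.3 kcal/mol above the separated molecules, in enthalpy at ωB97M-V/def2-TZVP//B3LYP-D3(BJ)/def2-SVP in the gas phase. The free energy of activation is the difference in Gibbs energy between the transition state and the reactants in their chosen standard state. For this step the free energy stands at a barrier that comes to 30.3 kcal/mol above the separated molecules, in free energy (harmonic, 1 atm) at ωB97M-V/def2-TZVP//B3LYP-D3(BJ)/def2-SVP in the gas phase. The treatment of the low modes is a further choice, and it leads to a barrier that comes to 31.3 kcal/mol above the separated molecules, in free energy (low modes after Grimme, 1 atm) at ωB97M-V/def2-TZVP//B3LYP-D3(BJ)/def2-SVP in the gas phase. The standard state is the last choice, with a barrier that comes to 28.4 kcal/mol above the separated molecules, in free energy (harmonic, 1 M) at ωB97M-V/def2-TZVP//B3LYP-D3(BJ)/def2-SVP in the gas phase. Both choices made at once give a barrier that comes to 29.4 kcal/mol above the separated molecules, in free energy (low modes after Grimme, 1 M) at ωB97M-V/def2-TZVP//B3LYP-D3(BJ)/def2-SVP in the gas phase.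

Now the geometries stay as they are and only the level of theory is exchanged: one set of structures, the saddle point and the minima on both sides as optimised at B3LYP-D3(BJ)/def2-SVP, gives a barrier in electronic energy above the separated molecules in the gas phase of 12.4 kcal/mol at B3LYP-D3(BJ)/def2-SVP, 16.3 kcal/mol at M06-2X/6-31G(d), 12.0 kcal/mol at PBE0-D3(BJ)/def2-SVP, 17.8 kcal/mol at ωB97X-D/6-311+G(d,p) and 17.9 kcal/mol at ωB97M-V/def2-TZVP. Each level can then be set against the level of the geometries. For the first comparison, from B3LYP-D3(BJ)/def2-SVP to M06-2X/6-31G(d)//B3LYP-D3(BJ)/def2-SVP the barrier, counted from the separated molecules, rises by 3.9 kcal/mol; both barriers are in electronic energy in the gas phase. For the second, from B3LYP-D3(BJ)/def2-SVP to PBE0-D3(BJ)/def2-SVP//B3LYP-D3(BJ)/def2-SVP the barrier, counted from the separated molecules, moves by 0.4 kcal/mol: the two values count as about the same; both barriers are in electronic energy in the gas phase. For the third, from B3LYP-D3(BJ)/def2-SVP to ωB97X-D/6-311+G(d,p)//B3LYP-D3(BJ)/def2-SVP the barrier, counted from the separated molecules, rises by 5.4 kcal/mol; both barriers are in electronic energy in the gas phase.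

Beyond the saddle point lies the product. The path shows a -71.9 kcal/mol reaction energy between the minima at the two ends of the path, in electronic energy at B3LYP-D3(BJ)/def2-SVP in the gas phase. The step ends with a -73.7 kcal/mol reaction energy between the minima at the two ends of the path, in electronic energy at ωB97M-V/def2-TZVP//B3LYP-D3(BJ)/def2-SVP in the gas phase.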